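`C[c:7]1[n:3][n:8][n:5](-c2ccccc2[N+](=O)[O-])[n:4]1>>C[C:7]#[N+:4][N-:5]c1ccccc1[N+](=O)[O-].[N:3]#[N:8]`

`CCOc1ccccc1-[n:5]1[n:8][n:3][c:7](C)[n:4]1>>CCOc1ccccc1[N-:5][N+:4]#[C:7]C.[N:8]#[N:3]`

As drawn, from left to right, either reaction is a loss of dinitrogen from a 2-substituted tetrazole to a nitrile imine.

Same in the nitro member and the ethoxy member: the tetrazole core and everything that happens in it. The ring is five-membered, with four nitrogens and one carbon, and that carbon carries a methyl group. By the labels, the ring runs C7, N3, N8, N5, N4 and back to C7. N5 carries a benzene ring, joined through one of its carbons. Two ring bonds break, C7-N3 and N5-N8, and the drawing has no bond forming between atoms that were apart. This cuts the tetrazole into two fragments. N3 and N8 leave as dinitrogen, with N8-N3 as its triple bond. The other fragment is an open chain of C7, N4 and N5. The methyl group stays on C7, C7-N4 is drawn as a triple bond, N4 has a formal plus charge, and N5 has a formal minus charge and still holds the benzene ring. That chain is the nitrile imine, the second product.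

What differs is one group on the benzene ring: a nitro group in the nitro member, and an ethoxy group, bonded through its oxygen, in the ethoxy member. In each it stands ortho, on the carbon next to the ring carbon that holds N5. That ring carbon lies between the group's carbon and N5. The group therefore sits further off, on none of the reacting atoms and next to none of them. Each nitrile imine carries its member's group, unchanged from the tetrazole.

A gap is called only where it is larger than 1.0 kcal/mol; no structure is optimised anew for either level: the geometries are those of B3LYP-D3(BJ)/def2-SVP; for either member a barrier is the height above the reactant at its lowest located minimum; the barriers are given in electronic energy, in the gas phase.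

At B3LYP-D3(BJ)/def2-SVP the calculation gives 33.7 kcal/mol for the nitro member and 38.2 kcal/mol for the ethoxy member; the gap is 4.5 kcal/mol, and the lower barrier is the nitro member's.

The barriers at B3LYP-D3(BJ)/def2-TZVP are 30.9 kcal/mol for the nitro member and 35.6 kcal/mol for the ethoxy member; the gap is 4.7 kcal/mol, and the lower barrier is the nitro member's.

Between B3LYP-D3(BJ)/def2-SVP and B3LYP-D3(BJ)/def2-TZVP the two barriers move by -2.8 kcal/mol (the nitro member) and -2.6 kcal/mol (the ethoxy member); the gap, the ethoxy member's barrier less the nitro member's, goes from +4.5 kcal/mol to +4.7 kcal/mol: a move of 0.2 kcal/mol.

Across 46 counted pairs of 46 reactions in this class, the same change of level moves a barrier by 3.4 kcal/mol in the median and a pair's gap by 0.2 kcal/mol, sizes without sign; eight of ten gaps move by 0.6 kcal/mol or less; 30 of the pairs have a gap that is called at B3LYP-D3(BJ)/def2-SVP: at B3LYP-D3(BJ)/def2-TZVP the order is kept in 26 of these, turned round in none and too close to call in 4; the count takes in this pair too.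

Turning to a further pair of the class, the gap at B3LYP-D3(BJ)/def2-TZVP is usually found within 0.6 kcal/mol of the gap at B3LYP-D3(BJ)/def2-SVP; a single barrier is another matter: its median move, 3.4 kcal/mol, is at least twice the gap's, 0.2 kcal/mol; none of these numbers says how accurate either level is.

This pair's gap moves by 0.2 kcal/mol, within the allowance of 0.6 kcal/mol; and the order stands: the lower barrier is the nitro member's at B3LYP-D3(BJ)/def2-SVP and at B3LYP-D3(BJ)/def2-TZVP.

How often such an estimate holds was counted on some computed cases of the class; for further cases it may hold less often.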